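`c1ccc([N+:1](=[CH2:3])[O-:4])cc1.C[CH:8]=[CH2:7]>>C[C@@H:8]1[O:4][N:1](c2ccccc2)[CH2:3][CH2:7]1`

`c1ccc([N+:1](=[CH2:3])[O-:4])cc1.CO[CH:8]=[CH2:7]>>CO[C@H:8]1[O:4][N:1](c2ccccc2)[CH2:3][CH2:7]1`

The pair shown is made of two reactions of a single class: each time, from left to right as drawn, a 1,3-dipolar cycloaddition of a nitrone to an alkene.

One change between the two drawings: the group on C8 is methyl in the methyl member and methoxy in the methoxy member. The rest reads the same for both. Left-hand side: two separate molecules. One is the nitrone, identical in both members, where N1 carries a phenyl ring, a double bond to the methylene carbon C3 and a single bond to O4, with a formal plus charge on N1 and a formal minus charge on O4. The other is the alkene, with a double bond between the methylene carbon C7 and C8. Right-hand side: one molecule, a saturated five-membered ring running O4, N1, C3, C7, C8 and back to O4, with both formal charges gone. New on the right are C3-C7 and O4-C8, so two bonds form. C3-N1 drops to a single bond, and C7-C8 drops to a single bond. The changed group sits directly on C8, an atom whose bonds change. On the left, C8 is an alkene carbon; on the right, it is a ring carbon bonded to O4 and C7. In the methyl member, the atom attached to C8 is the methyl carbon. In the methoxy member, it is the methoxy oxygen, so on the right-hand side C8 bears two oxygens, O4 and that one.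

At neither level is a structure relaxed again: reactants and products stand as optimised at B3LYP-D3(BJ)/def2-SVP; lower means further towards the negative; at 1.0 kcal/mol or less apart, two reaction energies are too close to call; only the level changes; the reaction energies stay electronic and in the gas phase; for both members the reaction energy is taken between the separate, relaxed molecules of the two sides, right-hand side less left-hand side.

For the reaction energy at B3LYP-D3(BJ)/def2-SVP the calculation returns -38.3 kcal/mol for the methyl member and -41.1 kcal/mol for the methoxy member; the two differ by 2.8 kcal/mol, with the methoxy member the lower.

Taken at ωB97M-V/def2-TZVP, the reaction energy is -40.5 kcal/mol in the methyl member's case and -43.4 kcal/mol in the methoxy member's; the two differ by 2.9 kcal/mol, with the methoxy member the lower.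

The methoxy member's reaction energy less the methyl member's equals the energy of an exchange on paper, in which the methoxy member's reaction runs forwards and the methyl member's backwards.

The shifts from B3LYP-D3(BJ)/def2-SVP to ωB97M-V/def2-TZVP are -2.2 kcal/mol (the methyl member) and -2.3 kcal/mol (the methoxy member); that takes the difference from -2.8 kcal/mol to -2.9 kcal/mol: a change of 0.1 kcal/mol.

For 534 counted pairs from 643 reactions of the class, a pair's difference changes by a median of 0.8 kcal/mol, against 3.7 kcal/mol for a reaction energy alone, both as sizes; in eight pairs out of ten the change is 1.6 kcal/mol or less; a lower member can be named at B3LYP-D3(BJ)/def2-SVP in 385 pairs: at ωB97M-V/def2-TZVP the same member is lower in 341, the other in 1, and the call is too close in 43; the pairs counted for the class include this pair.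

Looking ahead to the next pair of this class, take the difference at ωB97M-V/def2-TZVP to be its value at B3LYP-D3(BJ)/def2-SVP: within 1.6 kcal/mol of that value eight times out of ten; the lower member stays the lower in 341 of 385 pairs that can be ranked; a difference changes by 0.8 kcal/mol in the median, a reaction energy on its own shifts by 3.7 kcal/mol: at least twice as much; the counts compare one setting with the other and give no verdict on either level.

Carried over unchanged, this pair's difference would be off by 0.1 kcal/mol, within the 1.6 kcal/mol allowed; at B3LYP-D3(BJ)/def2-SVP as at ωB97M-V/def2-TZVP, the lower reaction energy belongs to the methoxy member.

How often such an estimate holds was counted on some computed cases of the class; for further cases it may hold less often.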